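`C[C:4](C)=[S+:5][O-:6].CC(C)[C:2]#[C:9]C`

C4-C2 and O6-C9 are the two bonds to make, and the drawing to read them from is `C[C:4](C)=[S+:5][O-:6].CC(C)[C:2]#[C:9]C>>CC(C)[C:2]1=[C:9](C)[O:6][S:5][C:4]1(C)C`. The step drawn here, read from left to right, is a 1,3-dipolar cycloaddition of a sulfine (a thiocarbonyl oxide) to an alkyne.

No bond is lost outright. C4-S5 drops to a single bond, and C2-C9, a triple bond on the left, is a double bond on the right. On the left stand two molecules. In the sulfine `C[C:4](C)=[S+:5][O-:6]`, S5 carries the formal positive charge and O6 the formal negative one, with S5 double-bonded to C4 and single-bonded to O6. C4 bears two methyl groups. The alkyne `C[C:9]#[C:2]C(C)C` has its triple bond inside the chain: C2 bears an isopropyl group and C9 a methyl group. On the right stands one neutral molecule, `C[C:9]1=[C:2](C(C)C)[C:4](C)(C)[S:5][O:6]1`, with a five-membered ring that runs from C4 through C2, C9, O6 and S5 and back to C4. The new C4-C2 bond joins the sulfine carbon to the alkyne carbon with the isopropyl group. The new O6-C9 bond joins the sulfine oxygen to the alkyne carbon with the methyl group. In the ring, the two methyl groups sit on C4, next to S5 and C2, and S5 carries no formal charge.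

Only the level of the energy changes: the geometries are those of B3LYP-D3(BJ)/def2-SVP; by reaction energy is meant the difference between the separate, relaxed molecules of the two sides; the energies are electronic, in the gas phase. For this step the calculation gives a reaction energy of -54.8 kcal/mol at B3LYP-D3(BJ)/def2-SVP and of -44.5 kcal/mol at ωB97M-V/def2-TZVP: the reaction energy shifts by +10.3 kcal/mol. For this class (679 counted steps), the same change of level shifts the reaction energy by +11.6 kcal/mol in the median, by +9.0 kcal/mol to +13.7 kcal/mol in eight of ten; this step, one of those counted, lies inside that span. On a further step of the class, add 11.6 kcal/mol to its reaction energy at B3LYP-D3(BJ)/def2-SVP to estimate the one at ωB97M-V/def2-TZVP; the margin is 2.6 kcal/mol (how far the span above reaches from its median); such a margin covers the move from one level to the other and says nothing of the error left at the second. Applied to this step, the rule turns -54.8 kcal/mol into -43.2 kcal/mol (plus 11.6 kcal/mol); the value computed at ωB97M-V/def2-TZVP is -44.5 kcal/mol; 1.3 kcal/mol apart, inside the margin.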